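Let us stand at the reactant end of the path and read the drawing, all of you with me. The reaction as drawn is `CC(=O)c1cn[nH:3][c:9](=[O:2])c1.[OH2:8]>>CC(=O)c1cn[n:3][c:9]([OH:2])c1.[OH2:8]`.

As drawn, from left to right, this step is a tautomerisation by a 1,3-proton shift over one relay molecule.

What do you see on the left? You see a ring of six atoms, two of them nitrogen, with an acetyl group on one ring carbon, and beside it one water molecule. Now find the reacting atoms. N3 carries H3. Its ring neighbour C9 carries O2 by a double bond. The water brings O8, and O8 carries H8.

Which bonds must change? Two bonds form, H3-O8 and O2-H8, and two break, H3-N3 and O8-H8. C9-O2 drops to a single bond. On the right you read `CC(=O)c1cn[n:3][c:9]([OH:2])c1`, with O2 now carrying the former H8, and a water molecule that holds H3.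

A word on the quantities you are about to meet: energies are given in electronic energy at B3LYP-D3(BJ)/ma-def2-SVP (with p functions on hydrogen) in a conductor-like polarizable continuum model of water, unless something else is named, and a barrier is counted from the complex of the two partners; the geometries were optimised in that medium too. For the bonds, bond orders are Wiberg bond orders in the IAO basis. The path has a single stage.

Where, then, does the transition state lie? The transition state is reached at 54% of the stretch of the path in which the bonds change. Watch H3 and H8 at this point, and you see that at 54% of the stretch of the path in which the bonds change the electronic energy at B3LYP-D3(BJ)/ma-def2-SVP (with p functions on hydrogen) in a conductor-like polarizable continuum model of water is 17.7 kcal/mol above the complex of the two partners, with H3-O8 at 1.14 Å (bond order 0.50), O2-H8 at 1.31 Å (0.36), H3-N3 at 1.40 Å (0.37), O8-H8 at 1.15 Å (0.51).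

How high is that climb? The calculation gives a barrier in electronic energy above the complex of the two partners at B3LYP-D3(BJ)/ma-def2-SVP (with p functions on hydrogen) in a conductor-like polarizable continuum model of water that comes to 17.7 kcal/mol. Beside it stands a barrier in electronic energy above the complex of the two partners at ωB97M-V/def2-TZVP//B3LYP-D3(BJ)/ma-def2-SVP (with p functions on hydrogen) in a conductor-like polarizable continuum model of water that comes to 18.8 kcal/mol.

Is this transition state early, central or late in its bonds? At the transition state the four forming and breaking bonds stand, on average, at 52% of their change in bond order; under 40% counts as early and over 60% as late, so it is central; the per cent of the stretch measures something else, the place on the way.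

Which of the bonds have come further there? At the transition state, H3-N3 is further along than O2-H8, and at the transition state, H3-O8 is further along than O8-H8.

Do you see O2-H8 and O8-H8, the two bonds at H8, change together or one after the other? Along the path O2-H8 and O8-H8 change together. In the calculation, O2-H8 has made half of its change by 57% of the stretch of the path in which the bonds change, and O8-H8 has made half of its change by 57% of that stretch.

And how do the two bonds at H3 run? H3-O8 has made half of its change by 50% of that stretch, and H3-N3 has made half of its change by 50% of that stretch.

Next, look again at H3 and H8, and you find that at 93% of the stretch of the path in which the bonds change the electronic energy at B3LYP-D3(BJ)/ma-def2-SVP (with p functions on hydrogen) in a conductor-like polarizable continuum model of water is 8.8 kcal/mol above the complex of the two partners, with H3-O8 at 1.00 Å (bond order 0.71), O2-H8 at 1.01 Å (0.69), H3-N3 at 1.71 Å (0.16), O8-H8 at 1.61 Å (0.17).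

For the step as a whole the calculation finds a 7.7 kcal/mol reaction energy in electronic energy between the minima at the two ends of the path at B3LYP-D3(BJ)/ma-def2-SVP (with p functions on hydrogen) in a conductor-like polarizable continuum model of water.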